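`CC[C:9](C(=O)OC)=[N+:6]=[N-:8].OC[C:2]#[CH:3]`

Two bonds have to be made here, C9-C2 and N8-C3, and nothing is drawn as cut outright: `CC[C:9](C(=O)OC)=[N+:6]=[N-:8].OC[C:2]#[CH:3]>>CC[C@@:9]1(C(=O)OC)[N:6]=[N:8][CH:3]=[C:2]1CO`. As drawn, from left to right, this step is a 1,3-dipolar cycloaddition of a diazo compound to an alkyne.

On the left stands `CC[C:9](=[N+:6]=[N-:8])C(=O)OC`. Its C9 carries an ethyl group and a methyl ester, and it is tied to a chain of two nitrogens, with N6 in the middle bearing the plus charge and N8 at the end bearing the minus charge. The other partner is `[CH:3]#[C:2]CO`, a three-carbon alcohol. C3 is the alkyne end with its one hydrogen, and C2 is the inner alkyne carbon, which holds the hydroxymethyl group. So the drawing joins the carbon with the ester to the substituted alkyne carbon, and the end nitrogen to the end alkyne carbon.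

The product `CC[C@@:9]1(C(=O)OC)[N:6]=[N:8][CH:3]=[C:2]1CO` has a ring of five atoms: C9, N6, N8, C3 and C2, in that order. C9 keeps both its groups and now has four single bonds. C9-N6 is double on the left and single on the right. C2-C3 is a triple bond on the left and a double bond on the right. The plus and the minus charge are gone on the right.

A chemist planning this wants two things the drawing leaves open: the height of the climb and the timing of the two new bonds. For both we go to the calculation. The setting, unless another is named: electronic energy, B3LYP-D3(BJ)/def2-SVP, the gas phase, with a barrier measured from the complex of the two partners. Bond orders are Wiberg bond orders in the IAO basis.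

Look at the atom pairs C9, C2 and N8, C3: 24% into the stretch of the path in which the bonds change, the electronic energy at B3LYP-D3(BJ)/def2-SVP in the gas phase stands at 19.5 kcal/mol above the complex of the two partners; C9-C2 is 2.42 Å long (bond order 0.16), N8-C3 is 2.32 Å long (0.18). Where on that stretch does the transition state lie? The transition state lies at 37% of the stretch of the path in which the bonds change. How far have the bond changes come there? Judged by how far the bond changes have come at the transition state, 29% on average (under 40% early, over 60% late), the transition state is early; the per cent of the stretch says where it lies on the way, which is another measure. How high is the climb to it? The climb comes out as a 21.5 kcal/mol barrier at B3LYP-D3(BJ)/def2-SVP in the gas phase, in electronic energy, above the complex of the two partners. Beside it stands a 22.1 kcal/mol barrier at ωB97M-V/def2-TZVP//B3LYP-D3(BJ)/def2-SVP in the gas phase, in electronic energy, above the complex of the two partners.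

Do C9-C2 and N8-C3 move one after the other, or in step? Along the path C9-C2 and N8-C3 change together. Where along the stretch does each reach the middle of its change? C9-C2 reaches half of its change at 52% of the stretch of the path in which the bonds change, and N8-C3 reaches half of its change at 53% of that stretch.

Now look again at C9-C2 and N8-C3: 97% into the stretch of the path in which the bonds change, the electronic energy at B3LYP-D3(BJ)/def2-SVP in the gas phase stands at 25.1 kcal/mol below the complex of the two partners; C9-C2 is 1.64 Å long (bond order 0.91), N8-C3 is 1.52 Å long (1.02). From the point at 97% of that stretch the energy has 13.3 kcal/mol yet to fall to the minimum at the product end of the path. The step has a -38.4 kcal/mol reaction energy at B3LYP-D3(BJ)/def2-SVP in the gas phase, in electronic energy, between the minima at the two ends of the path.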